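The forecaster saw the structures, the bonds that change, the level and the medium, and it saw no number from the calculation. The reaction on the page is `c1ccccc1C[N:9]([C@H](CC)CO)Cc1ccccc1.[CH3:3][Cl:6]>>c1(ccccc1)C[N+:9]([C@@H](CO)CC)(Cc1ccccc1)[CH3:3].[Cl-:6]`. As drawn, the step is an SN2 attack on an alkyl halide by a tertiary amine. In the drawing, N9 carries two benzyl groups and a branched carbon that bears an ethyl group and a hydroxymethyl group, and C3 is the methyl carbon of the chloromethane. N9-C3 forms and C3-Cl6 breaks.

The forecaster pictured the lone pair on N9 attacking C3 from the back. It reasoned that two neutral molecules must become a cation and an anion, so charge would have to be created with nothing around to take it up. The groups on N9 should hamper close approach and cost some energy in tightening the nitrogen towards four substituents. The forecaster thought that the large aryl groups and the alkyl framework should carry the positive charge better than small amines could. It also expected the benzyl groups and the nearby hydroxyl group to make N9 slightly less eager to attack. The forecaster judged that the hydroxyl group could reach the departing chloride only weakly. Those effects should balance out in a barrier below that for very small amines. At the saddle point, the forecaster expected the carbon-chlorine bond to be stretched beyond its normal length. It expected the forming bond from N9 to C3 to remain longer than the final bond, with the groups on N9 keeping it from getting shorter.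

The structures and energies stem from a neural network potential, OrbMol v2. Barriers start from the separated molecules, as gas-phase electronic energy, save where noted. For this step the computation finds a barrier that comes to 27.7 kcal/mol. The blind guess of 24.0 kcal/mol for the barrier lay 3.7 kcal/mol too low. The path began from a single starting conformer.

Now for the geometry and the bonds. GFN2-xTB gave charges and Wiberg bond orders. At the saddle point, N9, C3 and Cl6 make an angle N9-C3-Cl6 of 179° in the transition state. On the nitrogen side, the optimised structures have N9-C3 measuring 1.50 Å at the product end of the path, against N9-C3 at 1.95 Å at the transition state. The forecast of 2.00 Å for N9-C3 came out 0.05 Å too long. The saddle point carries a bond order of 0.42 for N9-C3, next to a bond order of 0.49 for C3-Cl6. On the chlorine side, the computed structures have C3-Cl6 at 1.79 Å at the reactant end, against C3-Cl6 at 2.33 Å in the transition state. The forecast of 2.40 Å for C3-Cl6 came out 0.07 Å too long. The potential was fitted to ωB97M-V in def2-TZVPD.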